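Look first at what the forecaster could see: two structures, the bonds that change, the level, the medium and the question asked. What could it not see? Any number from the calculation: no energy, no length, no charge. You get the same view, and you should try the reasoning yourself before we reach the numbers. Here is the reaction as drawn: `COCC[S:3]C.C1C[CH:2]([Cl:8])C1>>COCC[S@+:3](C)[CH:2]1CCC1.[Cl-:8]`.

As drawn, from left to right, this step is a bimolecular alkylation of a sulfide by an alkyl halide to a sulfonium salt.

Partner A is `COCC[S:3]C`, which bears S3, and partner B is `[Cl:8][CH:2]1CCC1`, which bears C2 and Cl8.

What can you read off the drawing? Partner A has a sulfur with a methyl group on one side. On its other side sits a two-carbon chain that ends in a methoxy group. Partner B is a ring of four carbons with one chlorine on it. That chlorine is Cl8, and the ring carbon that holds it is C2. Two bonds change: S3-C2 forms and C2-Cl8 breaks. At the end of the drawing S3 bears a formal positive charge and Cl8 is a chloride anion.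

So what would somebody reason from this alone? The forecaster judged the sulfur a moderate nucleophile and chloride a fair leaving group. It thought the methoxyethyl group too remote to matter. It reasoned that a secondary carbon embedded in a small ring should make the attack harder. The forecaster argued that the pinched ring angle at C2 would resist the flattening wanted at the transition state. It concluded that the barrier would come out above that of an open-chain secondary chloride. For the geometry it expected the sulfur-carbon bond to be stretched beyond its final length. It expected the carbon-chlorine bond to be clearly extended, with the chlorine partly departed. The forecaster judged that the transition state would be central.

Now you get the numbers one at a time, and after each you will hear what became of the guess on it. Begin with the forming bond, S3-C2. The calculation has S3-C2 measuring 1.83 Å at the product end of the path and S3-C2 measuring 2.64 Å at the transition state. The forecast of 2.45 Å for S3-C2 is 0.19 Å shorter than the calculated value.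

Now the breaking bond, C2-Cl8. The optimised structures have C2-Cl8 measuring 1.83 Å at the reactant end of the path and C2-Cl8 measuring 2.56 Å at the transition state. As for this distance, the forecast of 2.35 Å for C2-Cl8 is 0.21 Å shorter than the calculated value. The three reacting atoms make an angle S3-C2-Cl8 of 155° at the transition state.

A word on terms: by bond order is meant the Wiberg bond order in the IAO basis, by charge the IAO charge, at B3LYP-D3(BJ)/ma-def2-SVP (with p functions on hydrogen). How far has each bond travelled by that point? The computed structure carries a bond order of 0.31 for S3-C2 at the transition state and a bond order of 0.33 for C2-Cl8. S3-C2 has made 32% of its change in bond order, and C2-Cl8 has made 66% of its change in bond order. The two forming and breaking bonds have made 49% of their change in bond order on average. What look does that give the saddle point? The blind forecast that the transition state would be central holds: this is a central transition state. C2-Cl8 is further along than S3-C2 at the transition state. And how many stages do you see along the way? The path has a single stage.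

Next, the charges. The drawing ends with S3 positive and Cl8 negative, so ask how much of that has appeared on the way up. For S3 the path holds a charge of 0.04 e on S3 at the reactant end of the path and a charge of 0.22 e on S3 at the transition state. For Cl8 it holds a charge of -0.19 e on Cl8 at the reactant end of the path and a charge of -0.75 e on Cl8 at the transition state. Seen by partners, partner A has given up 0.25 e of charge at the transition state, and partner B has taken up 0.25 e of charge at the transition state.

And the frontier orbitals: which pairing has the narrower gap? The gap from the HOMO of partner A to the LUMO of partner B at B3LYP-D3(BJ)/ma-def2-SVP (with p functions on hydrogen), 6.4 eV, is smaller than the gap from the HOMO of partner B to the LUMO of partner A at B3LYP-D3(BJ)/ma-def2-SVP (with p functions on hydrogen), 8.4 eV.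

We have left the energies to the end, and you need their convention now: unless something else is named, an energy here is an electronic energy at ωB97M-V/def2-TZVP on geometries from B3LYP-D3(BJ)/ma-def2-SVP (with p functions on hydrogen) in a conductor-like polarizable continuum model of acetonitrile, and a barrier is counted from the separated molecules; the geometries were optimised in that medium too. What does it cost to bring each partner into its shape at the saddle point? The electronic distortion energy of partner B at B3LYP-D3(BJ)/ma-def2-SVP (with p functions on hydrogen) in a conductor-like polarizable continuum model of acetonitrile, 28.0 kcal/mol, is larger than that of partner A, 0.9 kcal/mol. Once the partners meet, the same geometry brings an electronic interaction energy of -11.0 kcal/mol between the two distorted partners at the transition state at B3LYP-D3(BJ)/ma-def2-SVP (with p functions on hydrogen) in a conductor-like polarizable continuum model of acetonitrile. The step as a whole comes with a reaction energy of -1.2 kcal/mol in electronic energy between the separate, relaxed molecules of the two sides at ωB97M-V/def2-TZVP//B3LYP-D3(BJ)/ma-def2-SVP (with p functions on hydrogen) in a conductor-like polarizable continuum model of acetonitrile.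

How high is the climb? One figure is a barrier in electronic energy above the separated molecules at B3LYP-D3(BJ)/ma-def2-SVP (with p functions on hydrogen) in a conductor-like polarizable continuum model of acetonitrile that comes to 17.9 kcal/mol. The second figure is a barrier in electronic energy above the separated molecules at ωB97M-V/def2-TZVP//B3LYP-D3(BJ)/ma-def2-SVP (with p functions on hydrogen) in a conductor-like polarizable continuum model of acetonitrile that comes to 27.5 kcal/mol. The blind forecast of 27.0 kcal/mol for the barrier in electronic energy above the separated molecules at ωB97M-V/def2-TZVP//B3LYP-D3(BJ)/ma-def2-SVP (with p functions on hydrogen) in a conductor-like polarizable continuum model of acetonitrile lies 0.5 kcal/mol under the calculated value and counts as a hit.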